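How high is the barrier in this step, and where does the energy stand once the step is over?

The reaction as drawn: `COc1ccc(OC[C@H]2NC[CH2:9]2)cn1.c1ccc2C([N:6]([O:1])C(c2c1)=O)=O>>[C@H]1([CH:9]CN1)COc1ccc(OC)nc1.[N:6]1(C(c2ccccc2C1=O)=O)[OH:1]`. The drawing shows a hydrogen atom transfer to the phthalimide N-oxyl radical.

Reading the left side: the substrate carries H9 on C9, a carbon of a four-membered ring that also holds one nitrogen, and that nitrogen bears a hydrogen of its own. C9 is not bonded to the nitrogen. Its ring neighbours are a methylene group attached to the nitrogen and a stereocentre carbon. That stereocentre carries the side chain: a methylene group, an ether oxygen, then a pyridine ring with a methoxy group. On the other partner, O1 sits on N6, and N6 stands between two carbonyl groups in a five-membered ring fused to a benzene ring.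

What has to change: H9-O1 forms and C9-H9 breaks. In the product, C9 carries the unpaired electron and O1 carries the former H9. N6-O1 is drawn single on both sides. So, open questions: how long are the two bonds to H9 at the saddle, and what does N6-O1 do?

Take the substrate side: the calculation shows C9-H9 measuring 1.09 Å at the path's reactant end. The transition state shows 1.20 Å for H9-O1 and 1.33 Å for C9-H9. In the product, O1 holds the former H9 with H9-O1 measuring 0.98 Å in the path's last minimum.

And N6-O1? The optimised structures have N6-O1 measuring 1.25 Å at the reactant end, an N6-O1 distance of 1.33 Å at the transition state and an N6-O1 distance of 1.36 Å at the product end of the path.

Now the energy. For the energies, values are gas-phase electronic energy, counted from the complex of the two partners. The origin of both geometries and energies is a neural network potential, OrbMol v2. The potential stands in for ωB97M-V with def2-TZVPD. A small network trained on similar steps at the potential's target DFT level corrected each electronic energy. Computed, this step needs an activation barrier of 34.7 kcal/mol. For the products, the calculation shows a reaction energy of 27.5 kcal/mol between the two end minima, with the products still together as one complex. The start is one located arrangement of the partners, in one conformer, which need not be the lowest. Electronic energies hold no zero-point energy, and a hydrogen moves in this step.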